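In `CCc1cccc([C:7]#[N+:1][S-:6])c1.C[CH:5]=[CH2:2]>>CCc1cccc([C:7]2=[N:1][S:6][C@H:5](C)[CH2:2]2)c1` the bonds to be made are C7-C2 and S6-C5, and the bonds to be taken down by one order are C7-N1 and C2-C5. As drawn, from left to right, this step is a 1,3-dipolar cycloaddition of a nitrile sulfide to an alkene.

The nitrile sulfide is a chain of three atoms, C7, N1 and S6, with a triple bond C7-N1 and a nitrogen-sulfur single bond. N1 bears the formal positive charge and S6 the formal negative charge. C7 carries one further substituent, a benzene ring with an ethyl group meta to C7. The alkene partner is propene, whose two alkene carbons are C5 and C2. C5 bears the methyl group and one hydrogen, and C2 is the methylene end with two hydrogens. The reacting ends are therefore C7 and S6 on one molecule, and C2 and C5 on the other. As drawn, the new bond C7-C2 joins the aryl-bearing carbon to the methylene end, and the new bond S6-C5 joins sulfur to the methyl-bearing carbon. C2-C5 drops to a single bond, and C7-N1 is drawn as a double bond in the product. All atoms bonded in the reactants remain bonded in the product. The product holds a new five-membered ring of C7, N1, S6, C5 and C2 and carries no formal charges. C7 now bears the aryl group, the double bond to N1 and the ring methylene C2. C5 is now a stereocentre, drawn as one configuration, with S6, C2, the methyl group and one hydrogen as its four substituents.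

Counted from the separated molecules: electronic energies, gas phase, geometries from B3LYP-D3(BJ)/def2-SVP throughout. The barrier of this step: 11.0 kcal/mol at M06-2X/def2-TZVP; 9.8 kcal/mol at ωB97M-V/def2-TZVP; the move, -1.2 kcal/mol. For that change the class's median is -1.4 kcal/mol over 453 steps computed alike; eight of ten lie between -2.0 kcal/mol and -0.9 kcal/mol; this step lies inside that span. What to allow for on a next step of this class computed alike: 0.6 kcal/mol around the barrier at M06-2X/def2-TZVP with the class's median added, as in eight of ten or more of these steps. This step's own sum, 9.6 kcal/mol, misses its barrier at ωB97M-V/def2-TZVP by 0.2 kcal/mol: within the allowance.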